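`C/[N:4]=[N+:3](\C)[N-:6]C(=O)C(F)(F)F.CO/[CH:2]=[CH:1]/C`

Methyl groups sit on N4 and N3 of `C/[N:4]=[N+:3](\C)[N-:6]C(=O)C(F)(F)F`, and a trifluoroacetyl group sits on N6: its carbonyl carbon is bonded to N6 and carries the trifluoromethyl group. In `CO/[CH:2]=[CH:1]/C`, C2 bears a methoxy group and one hydrogen, and C1 bears a methyl group and one hydrogen. These two molecules give `CO[C@H:2]1[N:4](C)[N:3](C)[N:6](C(=O)C(F)(F)F)[C@@H:1]1C`. The step drawn here, read from left to right, is a 1,3-dipolar cycloaddition of an azimine to an alkene.

The azimine part of the first molecule is the chain of three nitrogens N4, N3 and N6. As drawn, N4 is doubly bonded to N3, which carries the formal positive charge, and N3 is singly bonded to N6, which carries the formal negative charge. The methyl groups on N4 and N3 are drawn on the same side of the N4-N3 double bond. In the second molecule, C2 and C1 are joined by a double bond, with the methoxy group and the methyl group drawn on opposite sides of it.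

N4 and N6 are the two ends of the nitrogen chain, and C2 and C1 are the two ends of the alkene. The new bond N4-C2 forms at the carbon with the methoxy group, and the new bond N6-C1 forms at the carbon with the methyl group. N4-N3 drops to a single bond, and C2-C1 drops to a single bond. The formal charges are gone from the product. Its new feature is a saturated five-membered ring of C2, N4, N3, N6 and C1, in which C2 and C1 are stereocentres and each nitrogen keeps its substituent.

Electronic energies in the gas phase, barriers from the separated molecules; both levels on geometries from B3LYP-D3(BJ)/def2-SVP. The path computed for this step runs through the exo saddle point. Endo and exo go by the alkene's methyl group here, and not by its ether group. +8.3 kcal/mol: by so much this step's barrier moves from B3LYP-D3(BJ)/def2-SVP, 6.4 kcal/mol, to B3LYP-D3(BJ)/def2-TZVP, 14.7 kcal/mol. Over 162 steps of the class, computed alike, that change has a median of +6.4 kcal/mol; its middle eight tenths run from +4.5 kcal/mol to +7.8 kcal/mol: this step lies over the upper end of that span. In eight of ten or more of these steps the class's median, added to the barrier at B3LYP-D3(BJ)/def2-SVP, gave the barrier at B3LYP-D3(BJ)/def2-TZVP to within 1.9 kcal/mol: on a next step of the class computed alike allow for that much. For this step the sum is 12.8 kcal/mol and the barrier at B3LYP-D3(BJ)/def2-TZVP 14.7 kcal/mol: 1.9 kcal/mol apart, within the allowance; that allowance is the span's longer side: a step can lie beyond the nearer end of the span and within the allowance; without the median added the miss is 8.3 kcal/mol; this step is one of the 162 steps counted.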